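Notes to self on this step: `c1ccc2c(nc(c(/C=C/C(=O)/C=C/c3[c:8]([Cl:7])nc4c(c3)cccc4)c2)Cl)c1.C[S-:1]>>c12n[c:8](c(cc2cccc1)/C=C/C(/C=C/c1c(nc2c(cccc2)c1)Cl)=O)[S:1]C.[Cl-:7]`.

The forecaster's first thought on seeing the structures was that the ring nitrogen next to C8 would activate that carbon and carry negative charge as the sulfur adds. As drawn, the step is an attack by an anion at an aromatic carbon that carries a halogen. A central carbonyl group carries two alkene arms, and each arm ends on a quinoline ring with a chlorine on it. C8 bears Cl7 in one arm, and the other arm is left untouched in the product.

It reasoned that the alkenyl ketone chain on the neighbouring ring carbon should help too, spreading charge toward the carbonyl oxygen. The forecaster thought the second arm would add a further mild pull. The forecaster judged chloride a good leaving group, so any addition intermediate should be shallow at best. It expected one transition state with sulfur substantially bound and chlorine beginning to leave. It argued that the anion's contacts with vinyl and ring hydrogens could be good in the reactants, and that leaving them should cost energy. The forecaster thought the chain and the ring nitrogen would stabilise the developing charge well against that cost. The forecaster inferred its barrier from that balance. The forecaster expected the forming C8-S1 to stand longer at the transition state than a normal aryl sulfide bond. It expected C8-Cl7 to be stretched from its length in the reactant, since negative charge should sit largely in the ring and chloride should be only partly gone.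

The measure is gas-phase electronic energy, from the complex of the two partners. The energies and geometries are those of a neural network potential named OrbMol v2.

The calculation arrives at a barrier that comes to 5.0 kcal/mol, and the blind guess of 14.0 kcal/mol for the barrier ended up 9.0 kcal/mol too high. The energy balance of the step comes out as a reaction energy of -33.7 kcal/mol between the path's two minima, the products staying together as one complex. One conformer and arrangement of the partners was followed, and a lower one is not ruled out.

Now the bonds themselves. Wiberg bond orders and charges are those of GFN2-xTB. The two changing bonds show C8-S1 with a bond order of 0.33 at the transition state and C8-Cl7 with a bond order of 0.91.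

For the new bond to sulfur, the optimised structures give C8-S1 at 1.76 Å at the path's end. Beside that stands C8-S1 at 2.47 Å in the transition state, and the guess of 2.20 Å for C8-S1 proved 0.27 Å too short.

On the bond to chlorine, the computation finds C8-Cl7 measuring 1.74 Å at the reactant end of the path. Then comes C8-Cl7 at 1.79 Å at the transition state. The forecast of 1.95 Å for C8-Cl7 proved 0.16 Å too long. The potential was built to copy ωB97M-V in def2-TZVPD. One shift fitted to DFT on similar steps lowered the energy of the saddle point by three tenths of a kcal/mol.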